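Good, let us start with what you can read straight off the drawing. Here is the step: `C[N:8](C)CC1CC1.[CH3:4][F:5]>>C[N+:8](C)(CC1CC1)[CH3:4].[F-:5]`. Look at N8 on the left. It carries three carbon groups: two methyl groups and a methylene group. The amine also holds a ring of three carbons, and the methylene group ties that ring to the rest of the molecule. Now look at the second partner, the small one. C4 is a methyl carbon with three hydrogens, and F5 is its only other neighbour. Nothing on the left bears a formal charge.

Now read the right-hand side. N8 has four carbon neighbours there and bears a formal positive charge, and F5 stands alone with a formal negative charge. The new carbon on N8 is C4. So N8-C4 forms and C4-F5 breaks, and these are the only two bonds that change in the drawing. The two methyl groups, the methylene group and the ring appear on both sides just as they are. Count the charges as well: one plus and one minus on the right, none on the left, so the two sides balance. The step drawn here, read from left to right, is a Menshutkin reaction (an amine with an alkyl halide). The path has a single stage.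

You need two conventions to read the numbers. Energies are given in electronic energy at B3LYP-D3(BJ)/ma-def2-SVP (with p functions on hydrogen) in a conductor-like polarizable continuum model of acetonitrile, unless something else is named, and a barrier is counted from the complex of the two partners; the geometries were optimised in that medium too. The bond orders are of Wiberg's kind, in the IAO basis.

Keep your eye on C4: it sits in both changing bonds. Look at N8 and F5 on either side of it, and you find that at 4% of the stretch of the path in which the bonds change the electronic energy at B3LYP-D3(BJ)/ma-def2-SVP (with p functions on hydrogen) in a conductor-like polarizable continuum model of acetonitrile is 5.1 kcal/mol above the complex of the two partners, with N8-C4 at 2.42 Å (bond order 0.08), C4-F5 at 1.45 Å (0.78).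

Where does the transition state lie? The transition state lies at 43% of the stretch of the path in which the bonds change. What position does that give it? Judged by how far the bond changes have come, the transition state is central. How high does it stand? The calculation gives a barrier of 15.6 kcal/mol in electronic energy above the complex of the two partners at B3LYP-D3(BJ)/ma-def2-SVP (with p functions on hydrogen) in a conductor-like polarizable continuum model of acetonitrile. Beside it stands a barrier of 20.7 kcal/mol in electronic energy above the complex of the two partners at ωB97M-V/def2-TZVP//B3LYP-D3(BJ)/ma-def2-SVP (with p functions on hydrogen) in a conductor-like polarizable continuum model of acetonitrile.

Now go on past that point, to the far side of the barrier, and stay with C4. What do N8-C4 and C4-F5 show there? At 95% of the stretch of the path in which the bonds change the electronic energy at B3LYP-D3(BJ)/ma-def2-SVP (with p functions on hydrogen) in a conductor-like polarizable continuum model of acetonitrile is 4.9 kcal/mol below the complex of the two partners, with N8-C4 at 1.57 Å (bond order 0.88), C4-F5 at 2.31 Å (0.05). The point at 95% of that stretch is not the path's end: its energy stands 6.7 kcal/mol above the minimum at the product end of the path. In the calculation the step has a reaction energy of -11.6 kcal/mol in electronic energy between the minima at the two ends of the path at B3LYP-D3(BJ)/ma-def2-SVP (with p functions on hydrogen) in a conductor-like polarizable continuum model of acetonitrile.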